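In `C/[CH:2]=[N:9]/[N:4]=[N:7]\O>>C[CH:2]1[N:7](O)[N:4]=[N:9]1`, a methyl group sits on C2 and a hydroxyl group sits on N7, while C2 also carries one hydrogen. The open chain on the left runs from C2 through N9 and N4 to N7. On the right, those four atoms make up a ring of four, with the methyl group still on C2 and the hydroxyl group still on N7.

What has to happen to the bonds? C2-N7 is the new bond, and it closes the ring. C2-N9 drops to a single bond, N4-N9 rises to a double bond, and N7-N4 drops to a single bond. At the saddle point, the reacting atoms form a ring of four atoms.

Where was that saddle point found? It and the minima on both sides were optimised at B3LYP-D3(BJ)/def2-SVP in gas phase, and each further level here is a single point on those geometries. Unless something else is named, an energy here is an electronic energy at B3LYP-D3(BJ)/def2-SVP in the gas phase, and a barrier is counted from the minimum at the reactant end of the path.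

How high is the barrier at the geometry's own level? The calculation finds a 69.4 kcal/mol barrier in electronic energy above the minimum at the reactant end of the path at B3LYP-D3(BJ)/def2-SVP in the gas phase. And what separates the two ends of the step? The ring closure comes with a reaction energy in electronic energy between the minima at the two ends of the path at B3LYP-D3(BJ)/def2-SVP in the gas phase that comes to 23.5 kcal/mol.

Three further levels remain, and each meets the same questions: what barrier, what reaction energy, and what shift?

Take the first of the three. The step is computed with a 70.4 kcal/mol barrier in electronic energy above the minimum at the reactant end of the path at B3LYP/def2-SVP//B3LYP-D3(BJ)/def2-SVP in the gas phase. For the ring closure, the result is a reaction energy in electronic energy between the minima at the two ends of the path at B3LYP/def2-SVP//B3LYP-D3(BJ)/def2-SVP in the gas phase that comes to 24.3 kcal/mol. Going from B3LYP-D3(BJ)/def2-SVP to B3LYP/def2-SVP//B3LYP-D3(BJ)/def2-SVP, in electronic energy in the gas phase, moves the barrier, counted from the minimum at the reactant end of the path, by 1.0 kcal/mol, which counts as about the same.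

What does the second give? On the same geometries, the step comes with a 69.5 kcal/mol barrier in electronic energy above the minimum at the reactant end of the path at M06-2X/def2-TZVP//B3LYP-D3(BJ)/def2-SVP in the gas phase. The two ends of the step are separated by a reaction energy in electronic energy between the minima at the two ends of the path at M06-2X/def2-TZVP//B3LYP-D3(BJ)/def2-SVP in the gas phase that comes to 19.2 kcal/mol. Going from B3LYP-D3(BJ)/def2-SVP to M06-2X/def2-TZVP//B3LYP-D3(BJ)/def2-SVP, in electronic energy in the gas phase, moves the barrier, counted from the minimum at the reactant end of the path, by 0.1 kcal/mol, which counts as about the same.

That leaves the third. How high is the barrier there? On those geometries, the step carries a 67.3 kcal/mol barrier in electronic energy above the minimum at the reactant end of the path at ωB97M-V/def2-TZVP//B3LYP-D3(BJ)/def2-SVP in the gas phase. The ring closure now carries a reaction energy in electronic energy between the minima at the two ends of the path at ωB97M-V/def2-TZVP//B3LYP-D3(BJ)/def2-SVP in the gas phase that comes to 18.3 kcal/mol. And what is the shift for this level? Going from B3LYP-D3(BJ)/def2-SVP to ωB97M-V/def2-TZVP//B3LYP-D3(BJ)/def2-SVP, in electronic energy in the gas phase, lowers the barrier, counted from the minimum at the reactant end of the path, by 2.1 kcal/mol.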